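Let's take this step together: `C[N:6](C)[C:7](C)(C)C.C[CH:4]=[O:9]>>C[C@H:4]([O:9][C:7](C)(C)C)[N:6](C)C`. Which bonds have to be made, and which broken? N6-C4 forms, C7-O9 forms, C7-N6 breaks, and C4-O9 drops to a single bond. Go through it atom by atom with me. On the left, N6 carries two methyl groups and C7, and C7 carries three methyl groups of its own. In the aldehyde, C4 holds a methyl group and a hydrogen and is double-bonded to O9. On the right, C4 is bonded to both O9 and N6, and C7 has changed partners, from nitrogen to oxygen.

Where do we look for the barrier? At the saddle point, where the reacting atoms form a ring of four atoms. That structure and the minima on both sides were optimised at B3LYP-D3(BJ)/def2-SVP, and every other level you meet here is a single point on those geometries. So two questions are open. How high is the barrier at the geometry's own level? And how far does the number differ from one level to the next?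

You need the convention now. Energies are given in electronic energy at B3LYP-D3(BJ)/def2-SVP in the gas phase, unless something else is named, and a barrier is counted from the separated molecules. The calculation gives a barrier of 48.8 kcal/mol in electronic energy above the separated molecules at B3LYP-D3(BJ)/def2-SVP in the gas phase.

What about the single points? Start with the level whose name differs from the geometry's by the dispersion term alone. There we arrive at a barrier of 56.4 kcal/mol in electronic energy above the separated molecules at B3LYP/def2-SVP//B3LYP-D3(BJ)/def2-SVP in the gas phase. Now change functional and basis set at once. That level yields a barrier of 57.5 kcal/mol in electronic energy above the separated molecules at M06-2X/def2-TZVP//B3LYP-D3(BJ)/def2-SVP in the gas phase. One further functional on that same basis set closes the row, with a barrier of 56.5 kcal/mol in electronic energy above the separated molecules at ωB97M-V/def2-TZVP//B3LYP-D3(BJ)/def2-SVP in the gas phase.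

Now set each of these against the geometry's own level, in the same order. What does the dispersion term do? At B3LYP-D3(BJ)/def2-SVP, in electronic energy, the D3(BJ) dispersion term lowers the barrier, counted from the separated molecules, by 7.5 kcal/mol. Next in the row, set against B3LYP-D3(BJ)/def2-SVP, M06-2X/def2-TZVP//B3LYP-D3(BJ)/def2-SVP raises the barrier, counted from the separated molecules, by 8.7 kcal/mol, both in electronic energy in the gas phase. And for the level that closes the row, set against B3LYP-D3(BJ)/def2-SVP, ωB97M-V/def2-TZVP//B3LYP-D3(BJ)/def2-SVP raises the barrier, counted from the separated molecules, by 7.7 kcal/mol, both in electronic energy in the gas phase.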